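The two reactions as drawn are `CC(C)(C)O[C:6](=[CH2:4])[CH2:7][Se@@:5](C)=[O:2]>>CC(C)(C)O[C:6]([CH2:4][O:2][Se:5]C)=[CH2:7]` and `C[Se@@:5]([CH2:7][C:6](c1cccc([N+](=O)[O-])c1)=[CH2:4])=[O:2]>>C[Se:5][O:2][CH2:4][C:6](c1cccc([N+](=O)[O-])c1)=[CH2:7]`.

One class holds both reactions shown: taken from left to right as drawn, either one is a [2,3]-sigmatropic rearrangement of an allylic sulfoxide or selenoxide (the Mislow-Evans type).

A single group separates the two structures: the tert-butoxy member has a tert-butoxy group on C6, bound through its oxygen, and the 3-nitrophenyl member has a 3-nitrophenyl group there, bound through a ring carbon. On the left-hand side of each reaction stands an allylic selenoxide. Se5 carries a methyl group, a double bond to O2 and a single bond to the methylene carbon C7; C7 is joined to C6, and C6 is joined by a double bond to the terminal carbon C4. On the right-hand side, O2 bridges C4 and Se5, and C7 is the terminal carbon. The same changes apply to both reactions. The C4-O2 bond is new on the right-hand side, and the C7-Se5 bond is gone. The C6-C7 bond rises to a double bond, the C4-C6 bond drops to a single bond, and the Se5-O2 bond drops to a single bond. On each side the changed group stands directly on C6, an atom of the two carbon-carbon bonds that change. It is next to C4 and C7, the carbons at which a bond forms and a bond breaks. Se5 and O2 lie further off.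

The four numbers rest on the structures optimised at B3LYP-D3(BJ)/def2-SVP; the reaction energies compared are electronic ones, for the gas phase; a reaction energy is, for both members, the difference between the reactant and the product, each at its lowest located minimum, left-hand side subtracted from right-hand side; reaction energies are ranked with their signs, the more negative being the lower, and not ranked at 1.0 kcal/mol or less apart.

The tert-butoxy member has a reaction energy of -16.8 kcal/mol at B3LYP-D3(BJ)/def2-SVP, the 3-nitrophenyl member one of -18.7 kcal/mol; the two differ by 1.9 kcal/mol, with the 3-nitrophenyl member the lower.

At B3LYP-D3(BJ)/def2-TZVP, -10.1 kcal/mol is computed as the reaction energy of the tert-butoxy member, -11.5 kcal/mol as that of the 3-nitrophenyl member; the 3-nitrophenyl member's reaction energy is the lower of the two, by 1.4 kcal/mol.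

Run the 3-nitrophenyl member's reaction forwards and the tert-butoxy member's backwards, on paper: the energy of that exchange is the 3-nitrophenyl member's reaction energy less the tert-butoxy member's.

The shifts from B3LYP-D3(BJ)/def2-SVP to B3LYP-D3(BJ)/def2-TZVP are +6.7 kcal/mol (the tert-butoxy member) and +7.2 kcal/mol (the 3-nitrophenyl member); the difference between the two changes by 0.5 kcal/mol, from -1.9 kcal/mol to -1.4 kcal/mol.

For this class the count runs over 155 pairs, which draw on 130 reactions: the median sizes are 11.9 kcal/mol for the shift of a reaction energy and 0.5 kcal/mol for the change of a difference; in eight pairs out of ten the change stays at 1.0 kcal/mol or less; 103 pairs can be ranked at B3LYP-D3(BJ)/def2-SVP, and at B3LYP-D3(BJ)/def2-TZVP the ranking is unchanged in 83, reversed in 1 and lost, as too close, in 19; the pairs counted for the class include this pair.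

If a pair is a new one of this class, take the difference at B3LYP-D3(BJ)/def2-TZVP to be its value at B3LYP-D3(BJ)/def2-SVP: within 1.0 kcal/mol of that value eight times out of ten; the ranking is kept in 83 of 103 ranked pairs; single reaction energies are shifted at least twice as much, 11.9 kcal/mol against 0.5 kcal/mol in the median; the 1.0 kcal/mol reflects how the differences scatter, not how accurate either level is.

Carried over unchanged, this pair's difference would be off by 0.5 kcal/mol, within the 1.0 kcal/mol allowed; and the 3-nitrophenyl member keeps the lower reaction energy from B3LYP-D3(BJ)/def2-SVP to B3LYP-D3(BJ)/def2-TZVP.

How often such an estimate holds was counted on some computed cases of the class; for further cases it may hold less often.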